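`FC(F)(F)[C:5]([CH:2]=[C:9]=[O:4])=[O:3].[CH:1]#[CH:7]`

A trifluoromethyl group stands on C5, the ketone carbon that bears the reacting oxygen O3, in the reaction `FC(F)(F)[C:5]([CH:2]=[C:9]=[O:4])=[O:3].[CH:1]#[CH:7]>>FC(F)(F)[c:5]1[cH:2][c:9](=[O:4])[cH:7][cH:1][o:3]1`. As drawn, from left to right, this step is a [4+2] cycloaddition of an alpha-oxoketene with an alkyne to a 4H-pyran-4-one. C5 is joined through C2, which carries one hydrogen, to C9, the central carbon of the ketene unit. C9 has no hydrogen; its substituents are C2 and O4. The reacting atoms of the alpha-oxoketene are O3 and C9, the two ends of the chain O3, C5, C2, C9. In the alkyne, C1 and C7 each carry one hydrogen and no other substituent. Two bonds form: O3-C1 joins the ketone oxygen to one alkyne carbon, and C9-C7 joins the ketene carbon to the other. The product holds a six-membered ring, with four ring atoms from the alpha-oxoketene and two from the alkyne. In the same step, O3-C5 drops to a single bond, C5-C2 rises to a double bond, C2-C9 drops to a single bond, and the triple bond C1-C7 drops to a double bond. Each barrier stands above the separated molecules; no structure was relaxed in a solvent model: each such model acts on the gas-phase geometries as they are; the barriers told here are electronic energies, all at B3LYP-D3(BJ)/def2-SVP. For this step the calculation gives a barrier of 13.1 kcal/mol in the gas phase and of 14.6 kcal/mol in a conductor-like polarizable continuum model of toluene; that makes a shift of +1.5 kcal/mol. Taking the 277 counted steps of the class together, the median shift of the barrier is +1.4 kcal/mol; eight of ten lie between +0.8 kcal/mol and +1.8 kcal/mol; this step, itself counted, lies within that span. When a further step of the class is taken up, add 1.4 kcal/mol to its barrier in the gas phase to estimate the one in the conductor-like model of toluene, the margin being 0.6 kcal/mol (so far does the span reach from its median); no error of a continuum model is in that margin, only the spread of the shift. This step's barrier by the rule is 13.1 kcal/mol plus 1.4 kcal/mol, which is 14.5 kcal/mol; computed in the conductor-like model of toluene, the barrier is 14.6 kcal/mol, and that leaves 0.1 kcal/mol, inside the margin; without the 1.4 kcal/mol of the rule the gap is 1.5 kcal/mol. With the geometries unchanged, a better level, ωB97M-V/def2-TZVP, gives this step a gas-phase barrier of 21.0 kcal/mol.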